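`CC(=O)[N-:3]/[N+:1](C)=[N:7]/C(F)(F)F.Cl[C:4]#[CH:8]>>CC(=O)[N:3]1[N:1](C)[N:7](C(F)(F)F)[CH:8]=[C:4]1Cl`

`CC(=O)[N-:3]/[N+:1](C)=[N:7]/C(F)(F)F.N#CC[C:4]#[CH:8]>>CC(=O)[N:3]1[N:1](C)[N:7](C(F)(F)F)[CH:8]=[C:4]1CC#N`

One class holds both reactions shown: taken from left to right as drawn, either one is a 1,3-dipolar cycloaddition of an azimine to an alkyne.

The single change between the two members is the group on C4: a chlorine atom in the chloro member, a cyanomethyl group in the cyanomethyl member. On the left-hand side of both stands the same azimine, a chain of three nitrogen atoms. N3 carries an acetyl group and a formal negative charge, N1 a methyl group and a formal positive charge, and N7, joined to N1 by a double bond, a trifluoromethyl group. Its partner is a terminal alkyne with the triple bond C8-C4, in which C8 bears hydrogen and C4 bears the varied group. On the right-hand side of both stands one neutral molecule with a five-membered ring of N3, N1, N7, C8 and C4. The right-hand side has two bonds that the left-hand side lacks: N7-C8 forms, and N3-C4 forms. N7-N1 drops to a single bond, C8-C4 is a double bond in the ring, and the formal charges on N3 and N1 are gone; no two atoms bonded on the left-hand side are parted on the right. The varied group sits directly on C4 on each side, an atom whose bonds change, and next to C8. In the cyanomethyl member the atom attached to C4 is the methylene carbon, and the cyano group stands on that carbon.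

A reaction energy is, for both members, the difference between the separate, relaxed molecules of the two sides, left-hand side subtracted from right-hand side; neither the kind of energy nor the medium changes: each number is an electronic reaction energy in the gas phase; reactants and products keep the structures optimised at B3LYP-D3(BJ)/def2-SVP, at whichever level their energy is computed; reaction energies are ranked with their signs, the more negative being the lower, and not ranked at 1.0 kcal/mol or less apart.

Taken at B3LYP-D3(BJ)/def2-SVP, the reaction energy is -65.5 kcal/mol in the chloro member's case and -71.3 kcal/mol in the cyanomethyl member's, so that the cyanomethyl member lies 5.8 kcal/mol lower.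

The chloro member's reaction energy at B3LYP-D3(BJ)/def2-TZVP amounts to -56.4 kcal/mol, the cyanomethyl member's to -61.2 kcal/mol; the difference comes to 4.8 kcal/mol, and the lower value belongs to the cyanomethyl member.

The difference, the cyanomethyl member's reaction energy less the chloro member's, is what a formal exchange would cost or give: the cyanomethyl member's reaction forwards together with the chloro member's backwards.

Putting B3LYP-D3(BJ)/def2-TZVP in place of B3LYP-D3(BJ)/def2-SVP shifts the chloro member's reaction energy by +9.1 kcal/mol and the cyanomethyl member's by +10.1 kcal/mol; that takes the difference from -5.8 kcal/mol to -4.8 kcal/mol: a change of 1.0 kcal/mol.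

From 377 reactions of this class 570 pairs were formed and counted: the median sizes are 9.5 kcal/mol for the shift of a reaction energy and 1.1 kcal/mol for the change of a difference; in eight pairs out of ten the change stays at 1.8 kcal/mol or less; a lower member can be named at B3LYP-D3(BJ)/def2-SVP in 447 pairs: at B3LYP-D3(BJ)/def2-TZVP the same member is lower in 411, the other in none, and the call is too close in 36; that count includes this pair.

If a further pair from the class is to be judged, the difference at B3LYP-D3(BJ)/def2-TZVP can be put equal to the one at B3LYP-D3(BJ)/def2-SVP, a rule that is off by 1.8 kcal/mol or less eight times out of ten; in 411 of the 447 ranked pairs the lower member stays the same; one reaction energy alone shifts by 9.5 kcal/mol in the median, at least double the 1.1 kcal/mol of a difference; agreement between the two settings is counted; the accuracy of either level is a separate matter.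

Held against that rule, this pair's difference changes by 1.0 kcal/mol, within the rule's 1.8 kcal/mol; at B3LYP-D3(BJ)/def2-SVP as at B3LYP-D3(BJ)/def2-TZVP, the lower reaction energy belongs to the cyanomethyl member.

How often such an estimate holds was counted on some computed cases of the class; for further cases it may hold less often.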